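`CC(=O)OCc1ccccc1-[c:1]1[n:6][n:2][n:8](C)[n:7]1`

A: Start with the ring as drawn. It has five members, one carbon and four nitrogens. C1 carries a benzene ring, and the neighbouring position of that benzene ring bears a methylene group tied to an acetate ester. N8 carries a methyl group. N6, N2 and N7 carry no substituent.

B: And the step itself?

A: The step is `CC(=O)OCc1ccccc1-[c:1]1[n:6][n:2][n:8](C)[n:7]1>>CC(=O)OCc1ccccc1[C:1]#[N+:7][N-:8]C.[N:6]#[N:2]`. The step drawn here, read from left to right, is a loss of dinitrogen from a 2,5-disubstituted tetrazole to a nitrile imine.

B: Which bonds are at stake?

A: C1-N6 breaks and N8-N2 breaks. N6 and N2 leave as dinitrogen. C1, N7 and N8 stay on the benzene ring, drawn with a triple bond between C1 and N7, a formal positive charge on N7 and a formal negative charge on N8, where the methyl group still sits.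

B: What would one expect from the structures alone?

A: The forecaster reasoned that no stable intermediate could stand between the ring and the two fragments. It expected one concerted event through a single transition state. The forecaster thought N8-N2 weaker than C1-N6. It reasoned that the aryl group would hold C1 more firmly in the ring. It expected N8-N2 to lengthen first, with C1-N6 following.

B: And the height and place of the saddle point?

A: The forecaster inferred the height of the barrier from the strong heating that such tetrazoles were thought to need. It reasoned that the aryl group would stabilise the dipole. The forecaster judged the transition state central.

B: Which bonds do we follow along the path?

A: Those two, C1-N6 and N8-N2. Energies are given in electronic energy at B3LYP-D3(BJ)/def2-SVP in the gas phase, unless something else is named, and a barrier is counted from the minimum at the reactant end of the path. Bond orders are Wiberg bond orders in the IAO basis and charges are IAO charges. 24% into the stretch of the path in which the bonds change, the electronic energy at B3LYP-D3(BJ)/def2-SVP in the gas phase stands at 27.5 kcal/mol above the minimum at the reactant end of the path; C1-N6 is 1.41 Å long (bond order 1.13), N8-N2 is 1.81 Å long (0.75).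

B: Where does the transition state lie?

A: The transition state lies at 56% of the stretch of the path in which the bonds change.

B: What do the two labelled bonds look like at the top?

A: Look again at C1-N6 and N8-N2. 56% into the stretch of the path in which the bonds change, the electronic energy at B3LYP-D3(BJ)/def2-SVP in the gas phase stands at 40.7 kcal/mol above the minimum at the reactant end of the path; C1-N6 is 1.79 Å long (bond order 0.53), N8-N2 is 2.16 Å long (0.34). Looking onward, at 56% of that stretch the path is not yet at its end: the energy there lies 20.4 kcal/mol above the minimum at the product end of the path. The calculation gives a reaction energy of 20.3 kcal/mol in electronic energy between the minima at the two ends of the path at B3LYP-D3(BJ)/def2-SVP in the gas phase.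

B: How high is the barrier?

A: The climb comes out as a 49.3 kcal/mol barrier in electronic energy above the minimum at the reactant end of the path at ωB97M-V/def2-TZVP//B3LYP-D3(BJ)/def2-SVP in the gas phase. Next to it stands a 40.7 kcal/mol barrier in electronic energy above the minimum at the reactant end of the path at B3LYP-D3(BJ)/def2-SVP in the gas phase. The blind forecast of 40.0 kcal/mol for the barrier in electronic energy above the minimum at the reactant end of the path at B3LYP-D3(BJ)/def2-SVP in the gas phase was 0.7 kcal/mol too low, which counts as a hit.

B: How far have the bond changes come at the transition state?

A: The blind forecast that the transition state would be central does not hold: judged by how far the bond changes have come at the transition state, 68% on average (under 40% early, over 60% late), the transition state is late; the per cent of the stretch says where it lies on the way, which is another measure.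

B: Do the two bonds change together or one after the other?

A: The blind forecast that N8-N2 would change before C1-N6 along the path has the numbers leaning in its favour: the lengths and bond orders put N8-N2 ahead, though not by enough on every measure for a firm call.

B: And the shape of the path?

A: The forecast that the path would run in one stage holds: the path has a single stage.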